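What can be read off the drawing before any number is asked for? The reactant `C=[C:5]1C[C:2](O)=[C:7](C)[N:4]1C` is a five-membered ring. N4 carries a methyl group and is bonded to both C5 and C7. C5 bears an exocyclic methylene group and is linked through a ring methylene to C2. C2 carries a hydroxyl group and is doubly bonded to C7, which has a methyl group of its own. In the product `C=[C:5]1C[C:2]1(O)/[C:7](C)=[N:4]/C` the ring has three members, and the nitrogen sits outside it. Two bonds must therefore be exchanged: N4-C5 breaks and C2-C5 forms. In the same step C2-C7 drops to a single bond and N4-C7 rises to a double bond. The reacting atoms make up a ring of four atoms at the transition state.

What would one expect from this alone? The forecaster reasoned that the cleavage would be polar, leaving a delocalised negative fragment on the nitrogen side and a positive centre at C5, which it mistook for an allyl-type centre although C5 is vinylic. It reasoned that the hydroxyl group would make C2 the end that finally closes onto C5, but was mistaken about the cause: it is the nitrogen that makes C2 nucleophilic. The forecaster expected the nitrogen-carbon bond to stretch before the two carbons come near each other, since the ring was thought to keep them apart until it has opened. A ring-opened stretch should then precede the closure, so the path would run in two stages. The forecaster judged the product to be the costlier side, and a transition state close to the product end should follow from that. The forecaster thought shifts of this kind to be demanding, and it expected a high barrier.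

Each of these points needs a number, and numbers need conventions. For what comes next, bond orders are Wiberg bond orders in the IAO basis. Likewise, energies are given in electronic energy at B3LYP-D3(BJ)/def2-SVP in the gas phase, unless something else is named, and a barrier is counted from the minimum at the reactant end of the path.

Where do the four atoms stand at the start of the exchange? In the calculation, 2% into the stretch of the path in which the bonds change, the electronic energy at B3LYP-D3(BJ)/def2-SVP in the gas phase stands at 25.1 kcal/mol above the minimum at the reactant end of the path; C2-C5 is 2.25 Å long (bond order 0.01), N4-C5 is 1.46 Å long (1.02). The thing to look at next is the middle of the stretch, with the same two bonds in view. There, 50% into that stretch the energy stands at 75.1 kcal/mol; C2-C5 is 2.12 Å long (bond order 0.18), N4-C5 is 2.02 Å long (0.62).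

Where on this stretch is the top? The calculation answers that the transition state comes at 66% of the stretch of the path in which the bonds change. On its position, the blind forecast that the transition state would be late does not hold: judged by how far the bond changes have come, the transition state is central.

Do the two bonds change in turn? The markers available are these: N4-C5 reaches half of its change at 53% of the stretch of the path in which the bonds change, and C2-C5 reaches half of its change at 68% of that stretch. At the top itself, at the transition state, C2-C5 is less advanced than N4-C5. Turning to the sequence: the blind forecast that N4-C5 would change before C2-C5 along the path has the numbers leaning in its favour: they put N4-C5 ahead, though not by enough on every measure for a firm call. The forecast that the path would run in two stages does not hold: along the path the bonds change in one stage.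

How high is the top? The path's own summit corresponds to a barrier of 82.9 kcal/mol in electronic energy above the minimum at the reactant end of the path at B3LYP-D3(BJ)/def2-SVP in the gas phase. A second treatment on the same geometries yields a barrier of 84.7 kcal/mol in electronic energy above the minimum at the reactant end of the path at ωB97M-V/def2-TZVP//B3LYP-D3(BJ)/def2-SVP in the gas phase. As for the height, the blind forecast of 42.0 kcal/mol for the barrier in electronic energy above the minimum at the reactant end of the path at B3LYP-D3(BJ)/def2-SVP in the gas phase came out 40.9 kcal/mol too low.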